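Which bonds have to be made and broken in `CCC[C@:3]1([Se@@:9](C)=[O:6])CCC[CH2:7]1>>CCC[C:3]1=[CH:7]CCC1.C[Se:9][OH:6]`?

As drawn, from left to right, this step is a selenoxide syn elimination.

The new bond is H7-O6, and the bonds that are gone are H7-C7 and C3-Se9. C7-C3 rises to a double bond. The selenium-oxygen bond is drawn double on the left and single on the right.

What is the molecule on the left? It is a cyclopentane ring in which the ring carbon C3 carries a propyl chain and the selenium atom Se9. Se9 bears a methyl group and the oxygen O6. C7 is the ring methylene next to C3, and H7 is one of its two hydrogens.

What stands on the right? There are two molecules. The first, `CCC[C:3]1=[CH:7]CCC1`, is a cyclopentene with C3 and C7 as the ends of its double bond, the propyl chain on C3 and one hydrogen on C7. The second, `C[Se:9][OH:6]`, has the methyl group on Se9, with O6 attached to Se9 and the former H7 attached to O6.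

What sits at the reacting atoms? On the left, C7, C3, Se9 and O6 are bonded in a row, with H7 at the C7 end. C3 bears no hydrogen on either side. Se9 is drawn as a stereocentre on the left, and the right side has none.

The class is one in which one molecule becomes two; the geometries, the harmonic frequencies and the energies all come from one level, B3LYP-D3(BJ)/def2-SVP in the gas phase; the two reaction energies told here are taken between the separate, relaxed molecules of the two sides, as the product side's energy less the reactant side's.

This step has an electronic reaction energy of 1.2 kcal/mol; with zero-point energy it stands at -1.2 kcal/mol: a correction of -2.4 kcal/mol.

Zero-point energy is what vibrations hold even at absolute zero; where one molecule splits, some of its vibrations turn into translation and rotation of the two parts, which takes from the product side's zero-point energy.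

Class aside, over 8,144 computed steps in which one molecule becomes two, none larger than 24 non-hydrogen atoms, the corrections centre on a median of -3.8 kcal/mol, with four in five between -5.0 kcal/mol and -2.4 kcal/mol; so a step of no known class is estimated by its electronic reaction energy less 3.8 kcal/mol, with 1.4 kcal/mol as the margin.

In this one class 106 steps are counted: median correction -2.3 kcal/mol, four fifths of them between -2.7 kcal/mol and -1.9 kcal/mol; this step lies inside that range.

The reaction energy with zero-point energy of a further step of this class is estimated by its electronic reaction energy less 2.3 kcal/mol, the margin being 0.4 kcal/mol, as far as that range reaches from the median; a margin here is on the correction alone, not on the reaction energy's own accuracy.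

On this step the coarser rule gives -2.6 kcal/mol against -1.2 kcal/mol computed: 1.4 kcal/mol apart, inside the coarser rule's margin of 1.4 kcal/mol.

The class's rule yields 1.2 kcal/mol less 2.3 kcal/mol, that is -1.1 kcal/mol, and leaves 0.1 kcal/mol to the computed -1.2 kcal/mol: inside the class's margin of 0.4 kcal/mol; on this step the class's rule is the closer of the two.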